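`Cl[C:3]1=[CH:8][CH:2]=[CH:6]C1.C[C:9]#[C:1]C#N`

Notes on one series, for later. The one position that varies is the group on C3 of a five-membered ring diene, and five groups are tried there: chloro, ethyl, methyl, cyano and methoxy. The diene is `ClC1=CC=CC1` for chloro, `CCC1=CC=CC1` for ethyl, `CC1=CC=CC1` for methyl, `N#CC1=CC=CC1` for cyano and `COC1=CC=CC1` for methoxy. The alkyne stays the same in all five: `CC#CC#N`, with a methyl group on one triple-bond carbon and a cyano group on the other.

Drawn with labels, the chloro case is `Cl[C:3]1=[CH:8][CH:2]=[CH:6]C1.C[C:9]#[C:1]C#N>>C[C:9]1=[C:1](C#N)[C@@H:6]2C[C@@:3]1(Cl)[CH:8]=[CH:2]2`. The other four carry the same labels on the reacting atoms. Two bonds form, C3-C9 and C6-C1, and no bond breaks. C3 and C6 are the two ends of the diene, and C9 and C1 are the two alkyne carbons. In the drawing, C8-C2 rises to a double bond, C3-C8 and C2-C6 each drop to a single bond, and C9-C1 goes from a triple to a double bond. The atoms C3, C8, C2, C6, C1 and C9 make a ring of six atoms at the transition state in every member. The methylene carbon of the diene ring takes no new bond and ends up as a one-atom bridge between C3 and C6, as in the chloro product `CC1=C(C#N)[C@H]2C=C[C@]1(Cl)C2`.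

Now what differs, read from the drawings alone. The varied group stands directly on a reacting atom. C3 holds no hydrogen in any of the dienes, while C6, at the other end of the diene, carries one in all five. In every product, C3 keeps its group and is bonded directly to C9, the carbon with the methyl group, while C6 is bonded to C1, the carbon with the cyano group of the alkyne.

Sorting by the atom that joins the group to C3 gives three sets: a carbon in ethyl, methyl and cyano, a chlorine in chloro, an oxygen in methoxy. Inside the carbon set, ethyl and methyl join through a saturated carbon, and cyano joins through a carbon triple-bonded to nitrogen. The second carbon of ethyl stands two bonds away from C3, as do the nitrogen of cyano and the methyl carbon of methoxy. Chloro is a single atom on C3.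

Open questions, then. How high is the barrier in each member? Which other quantity changes from member to member alongside it: the reaction energy, the lengths of the two forming bonds, the charge on C3?

Energies now. Throughout, energies are given in electronic energy at ωB97M-V/def2-TZVP//B3LYP-D3(BJ)/def2-SVP in the gas phase and a barrier is counted from the separated molecules, unless something else is named. Chloro and ethyl sit side by side: the barrier in electronic energy above the separated molecules at ωB97M-V/def2-TZVP//B3LYP-D3(BJ)/def2-SVP in the gas phase for the chloro member, 18.4 kcal/mol, and that for the ethyl member, 18.6 kcal/mol, are about the same. Methyl and cyano are the next pair: the barrier in electronic energy above the separated molecules at ωB97M-V/def2-TZVP//B3LYP-D3(BJ)/def2-SVP in the gas phase for the methyl member, 18.6 kcal/mol, and that for the cyano member, 19.5 kcal/mol, are about the same. Methoxy comes in with a 19.0 kcal/mol barrier in electronic energy above the separated molecules at ωB97M-V/def2-TZVP//B3LYP-D3(BJ)/def2-SVP in the gas phase for the methoxy member. Over the five, the calculation gives a range of 1.1 kcal/mol between the lowest and the highest value of the barrier in electronic energy above the separated molecules at ωB97M-V/def2-TZVP//B3LYP-D3(BJ)/def2-SVP in the gas phase in the series.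

One quantity at a time, beginning with the energy of the whole step. All five turn a diene and an alkyne into the same bridged skeleton as drawn, with the varied group at a ring junction. How does the reaction energy run over the members? In rising order of the reaction energy in electronic energy between the separate, relaxed molecules of the two sides at ωB97M-V/def2-TZVP//B3LYP-D3(BJ)/def2-SVP in the gas phase: the chloro member, -38.7 kcal/mol, and the ethyl member, -37.8 kcal/mol, and the methyl member, -37.8 kcal/mol, about the same; the methoxy member, -35.3 kcal/mol; the cyano member, -34.2 kcal/mol.

Next, the transition state itself. By bond order is meant the Wiberg bond order in the IAO basis, by charge the IAO charge, at B3LYP-D3(BJ)/def2-SVP. The transition state is early in all five members. What do the two forming bonds look like there, member by member? One of them can be lined up over the whole series: in rising order of the length of C6-C1 at the transition state: the cyano member, 2.20 Å; the methoxy member, 2.27 Å, and the chloro member, 2.28 Å, and the ethyl member, 2.29 Å, and the methyl member, 2.30 Å, about the same.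

Then each pair of lengths, with the question of which new bond has come further. C3-C9 at the transition state of the cyano member, 2.26 Å, is longer than C6-C1, 2.20 Å, and at the transition state of the cyano member, C6-C1 and C3-C9 are about equally far along. C6-C1 at the transition state of the chloro member, 2.28 Å, is longer than C3-C9, 2.24 Å, and at the transition state of the chloro member, C3-C9 and C6-C1 are about equally far along. C3-C9 at the transition state of the methoxy member, 2.23 Å, is shorter than C6-C1, 2.27 Å, and at the transition state of the methoxy member, C3-C9 and C6-C1 are about equally far along. Methyl and ethyl stand here with their lengths: C6-C1 at the transition state of the methyl member, 2.30 Å, is longer than C3-C9, 2.23 Å, and C6-C1 at the transition state of the ethyl member, 2.29 Å, is longer than C3-C9, 2.23 Å.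

One more quantity: the charge on C3, the atom that carries the varied group. In rising order of the charge on C3 at the transition state: the cyano member, -0.04 e; the chloro member, 0.00 e; the ethyl member, 0.04 e, and the methyl member, 0.04 e, about the same; the methoxy member, 0.21 e. What about the alkyne carbons, in the two members with the charges on C3 furthest apart? C9 is the atom that bonds to C3, and the calculation has C9 with a charge of 0.04 e at the transition state of the cyano member and C9 with a charge of -0.01 e at the transition state of the methoxy member. C1 is the atom that bonds to C6, and the optimised structures have C1 with a charge of -0.12 e at the transition state of the cyano member and C1 with a charge of -0.12 e at the transition state of the methoxy member.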